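The question is how the step `c1ccc([C:1]2=[CH:3][C:8](=[O:10])[C:7](=[O:4])[N:5]2c2ccoc2)cc1>>c1ccc(/[C:1]([CH:3]=[C:8]=[O:10])=[N:5]\c2ccoc2)cc1.[C-:7]#[O+:4]` runs along its path and what it costs.

The ring has five atoms: N5, C1, C3, C8 and C7. N5 carries the furyl group, and C1 beside it carries the phenyl group. C3 bears one hydrogen and is drawn double to C1. C7 and C8 are neighbouring carbonyl carbons, C7 with O4 and C8 with O10, and C7 is also bonded to N5. Two bonds break, N5-C7 and C7-C8, and C7 leaves with O4 as carbon monoxide. As drawn, N5-C1 rises to a double bond, C3-C1 drops to a single bond, C8-C3 rises to a double bond and C7-O4 rises to a triple bond. As drawn, from left to right, this step is a loss of carbon monoxide from a pyrrole-2,3-dione to an imidoylketene.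

From the structures one would expect C7-C8 to stretch first, since it joins two carbonyl carbons. The forecaster reasoned that N5-C7 would be the stronger of the two, an amide-type bond strengthened by the nitrogen lone pair. N5-C7 would then follow once the lone pair was free to form the imine. The forecaster pictured one stage through a single transition state with no intermediate between. Opening the ring should cost electronic energy, and the forecaster judged that the conjugated ketene would pay back only part of it. The transition state should therefore lie late, with both bonds extended. The forecaster inferred the height of the barrier from the moderate heating on which such diones were thought to lose carbon monoxide.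

For the path itself, what follows is electronic energy at B3LYP-D3(BJ)/def2-SVP in the gas phase wherever nothing else is named, with each barrier counted from the minimum at the reactant end of the path. Bond orders are Wiberg bond orders in the IAO basis. The bonds to watch are N5-C7 and C7-C8: at 26% of the stretch of the path in which the bonds change the electronic energy at B3LYP-D3(BJ)/def2-SVP in the gas phase is 29.1 kcal/mol above the minimum at the reactant end of the path, with N5-C7 at 1.74 Å (bond order 0.69), C7-C8 at 1.88 Å (0.64).

Where does the transition state lie? The transition state lies at 56% of the stretch of the path in which the bonds change. The blind forecast that the transition state would be late holds: the two breaking bonds have made 73% of their change in bond order at the transition state, on average: by that measure (under 40% early, over 60% late) it is late; where it lies on the way, in per cent of the stretch, is another measure.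

How high is the barrier? The calculation finds a barrier in electronic energy above the minimum at the reactant end of the path at ωB97M-V/def2-TZVP//B3LYP-D3(BJ)/def2-SVP in the gas phase that comes to 40.3 kcal/mol. The path itself has a barrier in electronic energy above the minimum at the reactant end of the path at B3LYP-D3(BJ)/def2-SVP in the gas phase that comes to 41.1 kcal/mol. The blind forecast of 35.0 kcal/mol for the barrier in electronic energy above the minimum at the reactant end of the path at B3LYP-D3(BJ)/def2-SVP in the gas phase was 6.1 kcal/mol too low.

Do N5-C7 and C7-C8 change together or one after the other? The blind forecast that C7-C8 would change before N5-C7 along the path stays open: the calculation does not settle it. As for the shape of the path, the forecast that the path would run in one stage holds: along the path the bonds change in one stage.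

The atoms to read again are N5, C7 and C8: at 99% of the stretch of the path in which the bonds change the electronic energy at B3LYP-D3(BJ)/def2-SVP in the gas phase is 37.1 kcal/mol above the minimum at the reactant end of the path, with N5-C7 at 2.54 Å (bond order 0.10), C7-C8 at 2.83 Å (0.03). At 99% of that stretch the path is not yet at its end: the energy there lies 3.5 kcal/mol above the minimum at the product end of the path. The step has a reaction energy of 33.6 kcal/mol in electronic energy between the minima at the two ends of the path at B3LYP-D3(BJ)/def2-SVP in the gas phase. B3LYP-D3(BJ)/def2-SVP puts this step's reaction energy too high: on the same geometries ωB97M-V/def2-TZVP gives +25.6 kcal/mol.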